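A: Start with `C/[N:2]=[C:6](/C)C[C:9](N)=[O:1]` as drawn. N2 carries a methyl group and is doubly bonded to C6. C6 bears a second methyl group and a methylene. That methylene links C6 to C9, the carbonyl carbon of a primary amide, with an amino group on C9 and O1 as the carbonyl oxygen.

B: And the product?

A: It is `C[N:2]1[O:1][C@@:9]2(N)C[C@@:6]12C`. The bond C9-C6 forms and the bond N2-O1 forms. C6-N2 drops to a single bond, and C9-O1 drops to a single bond. The four reacting atoms make a ring of four. C6, C9 and the methylene between them make a ring of three, so the two rings share an edge.

B: What would one expect from that alone?

A: The forecaster reasoned that two pi bonds would be paid for two new single bonds. It reasoned that the amino group should stabilize the starting amide, so that opening the carbonyl would cost a great deal. It also thought that the new bond between nitrogen and oxygen would be weak. The forecaster expected a barrier above the usual pericyclic range.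

B: And the sequence?

A: The forecaster argued that the two carbons should already sit close through the single methylene. It held that the two lone-pair atoms would repel each other until forced together. So it expected C9-C6 to change before N2-O1. The forecaster pictured a dipolar region on the way, so that the path would run in two stages. It judged that the product should lie high in energy, and it expected a late transition state for that reason.

B: Then walk the path. Conventions beforehand, please.

A: For the energies, the level is B3LYP-D3(BJ)/def2-SVP in the gas phase and the energies are given in electronic energy, unless something else is named; a barrier is counted from the minimum at the reactant end of the path. For the bonds, the bond orders are of Wiberg's kind, in the IAO basis.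

B: Where do the four ring atoms stand near the start of the stretch?

A: The calculation gives this much: 6% into the stretch of the path in which the bonds change, the electronic energy at B3LYP-D3(BJ)/def2-SVP in the gas phase stands at 66.7 kcal/mol above the minimum at the reactant end of the path; C9-C6 is 2.05 Å long (bond order 0.04), N2-O1 is 1.99 Å long (0.09).

B: Next I would look for the top.

A: By the calculation, the transition state lies at 51% of the stretch of the path in which the bonds change. There the calculation finds that at the transition state, C9-C6 is less advanced than N2-O1.

B: How high is it?

A: The calculation gives a barrier of 106.8 kcal/mol in electronic energy above the minimum at the reactant end of the path at B3LYP-D3(BJ)/def2-SVP in the gas phase. On the same geometries the second method gives a barrier of 107.1 kcal/mol in electronic energy above the minimum at the reactant end of the path at ωB97M-V/def2-TZVP//B3LYP-D3(BJ)/def2-SVP in the gas phase.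

B: Against the estimate?

A: On the height, the blind forecast of 55.0 kcal/mol for the barrier in electronic energy above the minimum at the reactant end of the path at B3LYP-D3(BJ)/def2-SVP in the gas phase came out 51.8 kcal/mol too low.

B: And on where the top lies?

A: On that, the blind forecast that the transition state would be late does not hold: judged by how far the bond changes have come, the transition state is central.

B: Now the far side. What do the two new bonds look like there?

A: In the calculation, 73% into the stretch of the path in which the bonds change, the electronic energy at B3LYP-D3(BJ)/def2-SVP in the gas phase stands at 100.0 kcal/mol above the minimum at the reactant end of the path; C9-C6 is 1.72 Å long (bond order 0.69), N2-O1 is 1.61 Å long (0.85).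

B: Where along the stretch does each new bond reach its midpoint?

A: The calculation finds that C9-C6 reaches half of its change at 50% of the stretch of the path in which the bonds change, and that N2-O1 reaches half of its change at 43% of that stretch.

B: Does that fix a sequence?

A: On the sequence, the blind forecast that C9-C6 would change before N2-O1 along the path has the numbers leaning against it: they put N2-O1 ahead, though not by enough on every measure for a firm call.

B: And the number of stages?

A: On the form of the path, the forecast that the path would run in two stages does not hold: along the path the bonds change in one stage.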